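`COC(=O)[N:6]=[N+:9]=[N-:4].CC(C)/[CH:1]=[CH:3]\C`

Start with the groups on the reacting atoms. N6, at one end of the azide chain, carries the methyl ester group, C1 of the alkene carries an isopropyl group, and C3 carries a methyl group. Here is the whole step as drawn: `COC(=O)[N:6]=[N+:9]=[N-:4].CC(C)/[CH:1]=[CH:3]\C>>COC(=O)[N:6]1[N:9]=[N:4][C@@H:1](C(C)C)[C@H:3]1C`. Which bonds must form? N6-C3 forms and N4-C1 forms, so the product holds a ring of five atoms: N6, N9, N4, C1 and C3.

The step drawn here, read from left to right, is a 1,3-dipolar cycloaddition of an azide to an alkene.

What would you expect from these groups alone? The forecaster reasoned that the ester group would make the azide a good acceptor. It also reasoned that the two alkyl groups would make the double bond a better donor. That pairing should lower the barrier somewhat. The forecaster expected the branched isopropyl group at C1 to hinder the approach of N4. Bending the linear azide and pyramidalizing the alkene carbons should also cost energy. The forecaster judged that the gain and these costs would roughly balance. For the overall energy, the forecaster reasoned that trading two pi bonds for two sigma bonds should release a lot of energy. It thought the cis methyl and isopropyl groups on the ring would give some of that back, so it expected a moderate release of energy.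

Now you need a convention for the numbers. Unless something else is named, an energy here is an electronic energy at ωB97M-V/def2-TZVP on geometries from B3LYP-D3(BJ)/def2-SVP in the gas phase and a barrier is counted from the separated molecules.

How high is the saddle point? The calculation gives a barrier that comes to 20.9 kcal/mol in electronic energy above the separated molecules at ωB97M-V/def2-TZVP//B3LYP-D3(BJ)/def2-SVP in the gas phase. On that number, the blind forecast of 21.0 kcal/mol for the barrier in electronic energy above the separated molecules at ωB97M-V/def2-TZVP//B3LYP-D3(BJ)/def2-SVP in the gas phase proved 0.1 kcal/mol too high, which counts as a hit.

Now walk through the kinds of energy for this one saddle point. With zero-point energy included, you reach a barrier that comes to 22.0 kcal/mol in electronic energy with zero-point energy above the separated molecules at ωB97M-V/def2-TZVP//B3LYP-D3(BJ)/def2-SVP in the gas phase. The enthalpy of activation is the heat that must go in to take the starting molecules to the saddle point at constant pressure. For this quantity you find a barrier that comes to 21.4 kcal/mol in enthalpy above the separated molecules at ωB97M-V/def2-TZVP//B3LYP-D3(BJ)/def2-SVP in the gas phase. Free energy comes next, with a barrier that comes to 34.9 kcal/mol in free energy (harmonic, 1 atm) above the separated molecules at ωB97M-V/def2-TZVP//B3LYP-D3(BJ)/def2-SVP in the gas phase. And if the low modes are treated after Grimme? Then you read a barrier that comes to 35.7 kcal/mol in free energy (low modes after Grimme, 1 atm) above the separated molecules at ωB97M-V/def2-TZVP//B3LYP-D3(BJ)/def2-SVP in the gas phase. What of the standard state? Change it and the harmonic treatment gives a barrier that comes to 33.0 kcal/mol in free energy (harmonic, 1 M) above the separated molecules at ωB97M-V/def2-TZVP//B3LYP-D3(BJ)/def2-SVP in the gas phase. The low-mode treatment then gives a barrier that comes to 33.8 kcal/mol in free energy (low modes after Grimme, 1 M) above the separated molecules at ωB97M-V/def2-TZVP//B3LYP-D3(BJ)/def2-SVP in the gas phase.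

From where do you count? Start at the complex of the two partners and you get a barrier that comes to 24.8 kcal/mol in electronic energy above the complex of the two partners at ωB97M-V/def2-TZVP//B3LYP-D3(BJ)/def2-SVP in the gas phase. In free energy, that starting point gives a barrier that comes to 27.6 kcal/mol in free energy (harmonic, 1 M) above the complex of the two partners at ωB97M-V/def2-TZVP//B3LYP-D3(BJ)/def2-SVP in the gas phase.

Where does the step lead?

The path ends with a reaction energy that comes to -29.8 kcal/mol in electronic energy between the minima at the two ends of the path at ωB97M-V/def2-TZVP//B3LYP-D3(BJ)/def2-SVP in the gas phase. The calculation adds a reaction energy that comes to -24.3 kcal/mol in electronic energy between the minima at the two ends of the path at B3LYP-D3(BJ)/def2-SVP in the gas phase. Beside these stands a reaction energy that comes to -33.8 kcal/mol in electronic energy between the separate, relaxed molecules of the two sides at ωB97M-V/def2-TZVP//B3LYP-D3(BJ)/def2-SVP in the gas phase. The blind forecast of -27.0 kcal/mol for the reaction energy in electronic energy between the separate, relaxed molecules of the two sides at ωB97M-V/def2-TZVP//B3LYP-D3(BJ)/def2-SVP in the gas phase proved 6.8 kcal/mol too high.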